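Which bonds form and which break, between which labelled atoms, in the step `O=[C:7]([CH:8]=[N+:6]=[N-:1])[CH2:4]Cc1c(F)c(F)c(F)c(F)c1F>>[N:1]#[N:6].O=[C:7]=[CH:8][CH2:4]Cc1c(F)c(F)c(F)c(F)c1F`?

C7 is a ketone carbon: it carries a doubly bonded oxygen, and its two carbon substituents are the diazo carbon C8 and the methylene carbon C4. C8 bears one hydrogen and the diazo group, in which N6 is formally positive and the terminal N1 formally negative. C4 starts a two-carbon chain that ends at a pentafluorophenyl ring.

As drawn, from left to right, this step is a Wolff rearrangement.

The left side holds one molecule, the diazo ketone; the right side holds two, dinitrogen and a ketene. Dinitrogen consists of N1 and N6, and the N6-N1 bond, drawn double on the left, is drawn triple on the right, where neither nitrogen has a formal charge. Two bonds break. C8-N6 breaks, and this releases the nitrogen pair from C8. C4-C7 breaks, and this takes the methylene carbon off the carbonyl carbon. One bond forms: the new bond C4-C8 places the methylene carbon on the former diazo carbon. C7-C8, single on the left, rises to a double bond, and this gives the ketene its cumulated chain of oxygen, C7 and C8. The carbon that held the chain on the left is now the central ketene carbon, and its only carbon neighbour is C8.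

Both reaction energies are taken between the separate, relaxed molecules of the two sides, the reactant side's energy being taken off the product side's; geometries, harmonic frequencies and energies are all computed at B3LYP-D3(BJ)/def2-SVP in the gas phase; in this class one molecule becomes two. For this step the calculation gives a reaction energy of -22.4 kcal/mol in electronic energy and of -25.3 kcal/mol with zero-point energy: its correction is -2.9 kcal/mol. Zero-point energy is what vibrations hold even at absolute zero; two molecules made from one have fewer vibrations together than the one had. Over 8,144 computed steps of every class in which one molecule becomes two (up to 24 non-hydrogen atoms), the median correction is -3.8 kcal/mol, four in five from -5.0 kcal/mol to -2.4 kcal/mol; for any such step of a class not counted here: take 3.8 kcal/mol off its electronic reaction energy; margin 1.4 kcal/mol. Among 110 counted steps of this class the median correction is -2.9 kcal/mol; -3.0 kcal/mol to -2.7 kcal/mol holds four in five; this step lies inside that range. The reaction energy with zero-point energy of a further step of this class is estimated by its electronic reaction energy less 2.9 kcal/mol, the margin being 0.2 kcal/mol, that range's farthest reach from its median; both margins are on the correction between the two kinds of energy, neither on the level's own error. The coarser rule, worked on this step, gives -26.2 kcal/mol where the calculation has -25.3 kcal/mol: 0.9 kcal/mol apart, inside the coarser rule's margin of 1.4 kcal/mol. With the class's median, -22.4 kcal/mol less 2.9 kcal/mol, the estimate for this step, -25.3 kcal/mol, meets the computed value to the tenth; here the class's rule comes nearer. B3LYP-D3(BJ)/def2-SVP puts this step's electronic reaction energy too high: on the same geometries ωB97M-V/def2-TZVP gives -33.5 kcal/mol.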